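How high is the barrier to turning this amide about its central bond? We start from the drawing: `[O:6]=[C:7]([C@@H:1]1c2c(cccc2)CCN1)[NH:3][c:4]1[cH:5]ccc(c1)OC`. The moving part is C7-N3, the bond from the carbonyl carbon to the nitrogen. N3 carries H3 and C4 of a benzene ring with a methoxy group; C7 holds O6 and C1, a ring carbon beside the amine nitrogen of a six-membered ring fused to a second benzene ring. What happens here is a rotation about the bond from carbon to nitrogen in an N-aryl amide. We run this turn on the computer and then hold the result against a blind forecast. Behind both geometries and energies stands OrbMol v2 (a neural network potential).

The forecaster read the start as an ordinary trans secondary amide, with C4 on the oxygen side and H3 turned toward the ring amine nitrogen on C1, where it could hold a short internal hydrogen bond. The end form lost that contact, swung the aryl ring toward the bulky ring system on C1 and forced it to twist, and so was placed clearly uphill. The barrier was taken as the price of breaking the partial double bond between C7 and N3. The aryl group competed for the nitrogen lone pair and cheapened that price, the meta methoxy group hardly mattered, and the lost hydrogen bond added a little back. At the transition state, the forecaster reasoned, nitrogen pyramidalised and C7-N3 stretched almost to a single bond.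

Now we read the calculated path. C4 and H3 trade places: C4 is on the side of O6 in the first minimum, H3 in the second minimum. The dihedral angle O6-C7-N3-H3 is about 170° in the first minimum, 63° in the transition state and about -5° in the second minimum. The torsion angle O6-C7-N3-C4 goes from about 0° through -64° in the transition state to about 175°. At the saddle point both groups on N3 lean toward O6, one on each face of the carbonyl plane. C7-N3 measures 1.45 Å at the saddle point, against 1.37 Å in the first minimum and 1.37 Å in the second minimum. The forecast of 1.43 Å for the axis at the transition state came out 0.02 Å too short. The sum of the three bond angles at N3 moves from 359° through about 335° in the transition structure to 360°. C7-C1 reads 1.52 Å at the transition state, against 1.53 Å in the first minimum and 1.53 Å in the second minimum. A turn about C4-N3 comes with the motion. In the first minimum the tilt about C4-N3, counted from flat, is about 15°, at the saddle point about 40°, in the second minimum about 70°.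

We turn to the energies. Counting starts at the first minimum, in gas-phase electronic energy, unless said otherwise. We write a 13.6 kcal/mol barrier in electronic energy on the board. The path was traced from a single starting conformer. Beside it we add a barrier of 13.8 kcal/mol in free energy at 298 K, low modes after Grimme. The guess of 17.5 kcal/mol for the barrier in electronic energy turned out 3.9 kcal/mol too high. Counted from the start, the final form is 1.6 kcal/mol higher in electronic energy. For end minus start in electronic energy the guess stood at 6.0 kcal/mol, 4.4 kcal/mol too high. The free energy of the step at 298 K comes to 1.9 kcal/mol. The board also carries a barrier of 12.0 kcal/mol in electronic energy for the way back. Only one of the two ways over the top was computed. We end with the origin of these figures. The potential was built to copy ωB97M-V with def2-TZVPD.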